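`[OH:7][CH3:1].N[N:2]=[O:9]`

Look at the ring of six atoms at the saddle point: C1, O7, H7, N2, O9 and H1, in that sequence around the ring. You start from `[CH3:1][OH:7]` and `N[N:2]=[O:9]`. What has to happen? In `[CH3:1][OH:7]`, H7 sits on O7 and H1 sits on C1, and both hydrogens have to leave. So O7-H7 breaks and C1-H1 breaks. Where do they go? Both end up on `N[N:2]=[O:9]`: H7-N2 forms at the nitrogen, and H1-O9 forms at the oxygen. That makes two bonds that form and two that break. Meanwhile C1-O7 rises to a double bond and N2-O9 drops to a single bond, and you are left with `C=O` and `N[NH:2][OH:9]`. The amino group on N2 keeps its place throughout; you can leave it aside.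

The saddle point and the minima on both sides were optimised at B3LYP-D3(BJ)/def2-SVP, and every other level you meet here is a single point on those geometries. Two questions stand open. How high is this barrier at each level? And how far does each level lie from the geometry's own? Barriers are counted from the separated molecules; unless something else is named they are given in electronic energy, in the gas phase, at B3LYP-D3(BJ)/def2-SVP.

Begin at home, then, where the calculation has a barrier in electronic energy above the separated molecules at B3LYP-D3(BJ)/def2-SVP in the gas phase that comes to 38.6 kcal/mol. What comes next? Keep the basis set, leave out the dispersion term, and you have a barrier in electronic energy above the separated molecules at B3LYP/def2-SVP//B3LYP-D3(BJ)/def2-SVP in the gas phase that comes to 41.6 kcal/mol. Now take another functional and another basis set at once, and you meet a barrier in electronic energy above the separated molecules at M06-2X/def2-TZVP//B3LYP-D3(BJ)/def2-SVP in the gas phase that comes to 49.4 kcal/mol. One more name remains, and with it you get a barrier in electronic energy above the separated molecules at ωB97M-V/def2-TZVP//B3LYP-D3(BJ)/def2-SVP in the gas phase that comes to 50.7 kcal/mol.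

What about the two sides of the reaction? Take the levels in the same sequence. You start with a reaction energy of 14.3 kcal/mol in electronic energy between the separate, relaxed molecules of the two sides at B3LYP-D3(BJ)/def2-SVP in the gas phase. Next comes a reaction energy of 14.5 kcal/mol in electronic energy between the separate, relaxed molecules of the two sides at B3LYP/def2-SVP//B3LYP-D3(BJ)/def2-SVP in the gas phase. Then you have a reaction energy of 11.9 kcal/mol in electronic energy between the separate, relaxed molecules of the two sides at M06-2X/def2-TZVP//B3LYP-D3(BJ)/def2-SVP in the gas phase, and the series closes with a reaction energy of 12.0 kcal/mol in electronic energy between the separate, relaxed molecules of the two sides at ωB97M-V/def2-TZVP//B3LYP-D3(BJ)/def2-SVP in the gas phase.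

Now back to the barrier, and to the shifts against the geometry's own level. What does the dispersion term do here? At B3LYP-D3(BJ)/def2-SVP, in electronic energy, the D3(BJ) dispersion term lowers the barrier, counted from the separated molecules, by 2.9 kcal/mol. Take the next level in the series, and going from B3LYP-D3(BJ)/def2-SVP to M06-2X/def2-TZVP//B3LYP-D3(BJ)/def2-SVP, in electronic energy in the gas phase, raises the barrier, counted from the separated molecules, by 10.8 kcal/mol. And for the final one, going from B3LYP-D3(BJ)/def2-SVP to ωB97M-V/def2-TZVP//B3LYP-D3(BJ)/def2-SVP, in electronic energy in the gas phase, raises the barrier, counted from the separated molecules, by 12.1 kcal/mol.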